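How far along its path does the saddle point of this step lie, and where does that place the step among the others of its class?

At the reactant end of the path, with no bond yet changed, the two partners are intact molecules, and the reaction they enter is `[cH:10]1[cH:8][n:6][n:1][cH:4][n:2]1.CC(C)[C:7](C)=[CH2:5]>>CC(C)[C@:7]1(C)[C@H:8]2[CH:10]=[N:2][C@H:4]([N:1]=[N:6]2)[CH2:5]1`. The step drawn here, read from left to right, is a Diels-Alder reaction of an azine with an alkene.

The azine, `[cH:10]1[cH:8][n:6][n:1][cH:4][n:2]1`, is a six-membered ring of three nitrogen and three carbon atoms, running C10, C8, N6, N1, C4, N2 and back to C10. Each of its three carbons carries one hydrogen, and its nitrogens carry none. The alkene, `CC(C)[C:7](C)=[CH2:5]`, has its double bond between C7 and C5. C5 is a methylene end with two hydrogens. C7 carries no hydrogen: it bears a methyl group and an isopropyl group.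

The azine reacts through C8 and C4, which stand opposite each other in the ring. C4 lies between two nitrogens, N1 and N2. C8 lies between a nitrogen, N6, and a carbon, C10. Each of these two atoms carries one hydrogen, and it keeps that hydrogen in the product.

Two bonds form. The new bond C8-C7 joins the azine to the alkene carbon that bears the methyl and isopropyl groups. The new bond C4-C5 joins the azine to the methylene end. No bond breaks as drawn; the others change in order. C7-C5 drops to a single bond. Inside the former ring, C8-N6, N1-C4, C10-C8 and C4-N2 each drop to a single bond, while N6-N1 rises to a double bond and C10-N2 rises to a double bond.

The product, `CC(C)[C@:7]1(C)[C@H:8]2[CH:10]=[N:2][C@H:4]([N:1]=[N:6]2)[CH2:5]1`, is a bicycle with C8 and C4 as its bridgeheads. Three bridges of two atoms each join them: C10 and N2, N6 and N1, C7 and C5. C7 is now bonded to four carbons: C8, C5, the methyl carbon and the isopropyl carbon. C5 is a methylene group between C4 and C7.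

How far a bond has come means the share that it has made of its change in Wiberg bond order between the path's two ends; energies are electronic, at B3LYP-D3(BJ)/def2-SVP, in the gas phase, counted from the complex of the two partners. The step has a barrier of 24.3 kcal/mol and a reaction energy of -4.6 kcal/mol. The saddle point in numbers: C8-C7 2.26 Å (bond order 0.34) and C4-C5 2.03 Å (bond order 0.47). On the mean the two forming bonds have come 43% of their way at the saddle point; the 210 steps of its class computed alike show a median of 42%, eight of ten between 39% and 44%: this step lies at the upper edge of that span. Cut in two at their median reaction energy, -7.0 kcal/mol, these steps part so: the more downhill half has its saddle points at a median of 41%, the other half at 43%: in this class the bonds have come less far at the saddle points of the more downhill steps; this step is of the less downhill half. Three classes computed alike, in the order of their median reaction energies, each with that median and with the median of how far the bonds have come at its saddle points: 410 steps of the kind a 1,3-dipolar cycloaddition of a nitrile sulfide to an alkene: -33.6 kcal/mol, 27%; 657 steps of the kind a 1,3-dipolar cycloaddition of a diazo compound to an alkene: -23.3 kcal/mol, 34%; this step's own class, 210 steps: -7.0 kcal/mol, 42%. For steps of this kind the more reliable ωB97M-V/def2-TZVP puts the reaction energy about 6 kcal/mol lower than B3LYP-D3(BJ)/def2-SVP does, which would make it about -11 kcal/mol for this step. At ωB97M-V/def2-TZVP the median reaction energy for this step's class would be about -13 kcal/mol in place of -7.0 kcal/mol. At ωB97M-V/def2-TZVP the median reaction energy for the 1,3-dipolar cycloaddition of a nitrile sulfide to an alkene would be about -44 kcal/mol in place of -33.6 kcal/mol. At ωB97M-V/def2-TZVP the median reaction energy for the 1,3-dipolar cycloaddition of a diazo compound to an alkene would be about -31 kcal/mol in place of -23.3 kcal/mol.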